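What sits on the reacting atoms is plain from the drawing: `CN(C)C(=O)[CH:9]=[N+:3]=[N-:1].c1cc(C[C:6]#[CH:8])co1>>CN(C)C(=O)[C@@H:9]1[N:3]=[N:1][C:6](Cc2ccoc2)=[CH:8]1`. On the left, C9 carries one hydrogen and a dimethylamide group, attached through its carbonyl carbon. C9 is double-bonded to N3, which is double-bonded to the end nitrogen N1; N3 carries the plus charge and N1 the minus charge. In the alkyne, C8 is the end carbon and carries hydrogen, while C6 carries a methylene group leading to a furan ring. The new bonds drawn are C9-C8 and N1-C6, so the carbon bearing the amide meets the end of the alkyne, and the end nitrogen meets the carbon bearing the methylene group. On the right, C9, N3, N1, C6 and C8 make a five-membered ring. C9-N3 drops to a single bond, and C8-C6, a triple bond on the left, stands as a double bond.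

As drawn, from left to right, this step is a 1,3-dipolar cycloaddition of a diazo compound to an alkyne.

The saddle point of this step and the minima on both sides were optimised at B3LYP-D3(BJ)/def2-SVP, and every other level here is a single point on those geometries. At the saddle point the reacting atoms form a ring of five atoms, and the carbonyl group on C9 is s-trans, with its oxygen on the side of its bond to C9 away from the double bond C9-N3. How high is the barrier? What does each other level give for this same saddle point, and how large is each gap to the geometry's own level?

Here the level is B3LYP-D3(BJ)/def2-SVP in the gas phase, energies are told in electronic energy and a barrier is measured from the separated molecules, save where something else is named. In the calculation the step faces a barrier of 13.9 kcal/mol at B3LYP-D3(BJ)/def2-SVP in the gas phase, in electronic energy, above the separated molecules. Among the single points, the first in line gives a barrier of 22.7 kcal/mol at B3LYP/6-31G(d)//B3LYP-D3(BJ)/def2-SVP in the gas phase, in electronic energy, above the separated molecules. Next comes a barrier of 17.6 kcal/mol at B3LYP-D3(BJ)/def2-TZVP//B3LYP-D3(BJ)/def2-SVP in the gas phase, in electronic energy, above the separated molecules. The other three levels keep that basis set and change the functional. One of them gives a barrier of 21.6 kcal/mol at M06-2X/def2-TZVP//B3LYP-D3(BJ)/def2-SVP in the gas phase, in electronic energy, above the separated molecules. Another gives a barrier of 21.9 kcal/mol at ωB97X-D/def2-TZVP//B3LYP-D3(BJ)/def2-SVP in the gas phase, in electronic energy, above the separated molecules. The last of the set gives a barrier of 19.4 kcal/mol at ωB97M-V/def2-TZVP//B3LYP-D3(BJ)/def2-SVP in the gas phase, in electronic energy, above the separated molecules.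

Now the other end of the path, the product against the two starting molecules. The geometry's own level assigns the step a -51.2 kcal/mol reaction energy at B3LYP-D3(BJ)/def2-SVP in the gas phase, in electronic energy, between the separate, relaxed molecules of the two sides. The first single point assigns it a -48.0 kcal/mol reaction energy at B3LYP/6-31G(d)//B3LYP-D3(BJ)/def2-SVP in the gas phase, in electronic energy, between the separate, relaxed molecules of the two sides. Next comes a -44.6 kcal/mol reaction energy at B3LYP-D3(BJ)/def2-TZVP//B3LYP-D3(BJ)/def2-SVP in the gas phase, in electronic energy, between the separate, relaxed molecules of the two sides. The remaining three assign a -46.4 kcal/mol reaction energy at M06-2X/def2-TZVP//B3LYP-D3(BJ)/def2-SVP in the gas phase, in electronic energy, between the separate, relaxed molecules of the two sides, a -50.3 kcal/mol reaction energy at ωB97X-D/def2-TZVP//B3LYP-D3(BJ)/def2-SVP in the gas phase, in electronic energy, between the separate, relaxed molecules of the two sides and a -51.7 kcal/mol reaction energy at ωB97M-V/def2-TZVP//B3LYP-D3(BJ)/def2-SVP in the gas phase, in electronic energy, between the separate, relaxed molecules of the two sides.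

Back to the barrier, and to the gaps, level by level in the same order. Set against B3LYP-D3(BJ)/def2-SVP, B3LYP/6-31G(d)//B3LYP-D3(BJ)/def2-SVP raises the barrier, counted from the separated molecules, by 8.8 kcal/mol; both barriers are in electronic energy in the gas phase. The next level shares its functional with the geometry's own level. Set against B3LYP-D3(BJ)/def2-SVP, B3LYP-D3(BJ)/def2-TZVP//B3LYP-D3(BJ)/def2-SVP raises the barrier, counted from the separated molecules, by 3.7 kcal/mol; both barriers are in electronic energy in the gas phase. Then come the three other functionals, one at a time. Set against B3LYP-D3(BJ)/def2-SVP, M06-2X/def2-TZVP//B3LYP-D3(BJ)/def2-SVP raises the barrier, counted from the separated molecules, by 7.7 kcal/mol; both barriers are in electronic energy in the gas phase. For the next one, set against B3LYP-D3(BJ)/def2-SVP, ωB97X-D/def2-TZVP//B3LYP-D3(BJ)/def2-SVP raises the barrier, counted from the separated molecules, by 8.0 kcal/mol; both barriers are in electronic energy in the gas phase. And for the last, set against B3LYP-D3(BJ)/def2-SVP, ωB97M-V/def2-TZVP//B3LYP-D3(BJ)/def2-SVP raises the barrier, counted from the separated molecules, by 5.5 kcal/mol; both barriers are in electronic energy in the gas phase.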